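The bonds to be made and broken are named by the reaction `[H]/[N:8]=[C:6]([O-:3])\[CH:7]=[NH+:2]/[CH2:9]C>>[H]/[N:8]=[C:6]([O:3][CH2:9]C)\[CH:7]=[N:2]\[H]`: C9-O3 forms and C9-N2 breaks. What changes in this step is this: a carbon-oxygen bond forms and a carbon-nitrogen bond breaks; the class of this step holds steps that start from one molecule, taken from a public data set and computed anew, that share one pattern of such changes with it. For the class it counts which bonds change and which of them share an atom, nothing else in the molecule; no member has more than 10 non-hydrogen atoms. The reactant is one open-chain molecule of seven non-hydrogen atoms, neutral overall and drawn with two formal charges: minus on O3 and plus on N2. Its backbone runs through N8, C6, C7 and N2. N8 carries one hydrogen and a double bond to C6. C6 bears the negatively charged oxygen O3 and a single bond to C7. C7 carries one hydrogen and a double bond to N2. The positively charged nitrogen N2 bears one hydrogen and an ethyl group, attached through C9. C9 is a methylene carbon, with two hydrogens and a methyl group as its other substituents. The two atoms that compete for C9 belong to the same molecule: O3 and N2 are linked through C6 and C7, with those two carbons between them. The ethyl group is bonded to N2 in the reactant and to O3 in the product. New in the product is the C9-O3 bond: O3 now bears C6 and C9 and carries no charge, and N2, also uncharged, now bears C7 and one hydrogen. B3LYP-D3(BJ)/def2-SVP for energies, geometries and harmonic frequencies alike, an ideal gas at 298.15 K and 1 atm; in this class one molecule passes through the saddle point, and barriers count from the minimum at the reactant end of the path. Zero-point energy, thermal enthalpy and entropy all change on the way up; the first two changes, and minus the temperature times the third, make the electronic barrier a free energy of activation. The electronic barrier of this step, 45.0 kcal/mol, becomes 42.9 kcal/mol in free energy: the correction amounts to -2.1 kcal/mol. 137 steps counted for the class: a median correction of -2.3 kcal/mol, four in five between -3.4 kcal/mol and -0.6 kcal/mol; this step's correction lies inside that range. On a further step of the class take 2.3 kcal/mol off the electronic barrier and keep a margin of 1.7 kcal/mol: that held in at least four of five counted steps. The rule's answer for this step is 42.7 kcal/mol, the calculated barrier 42.9 kcal/mol; they part by 0.2 kcal/mol: inside the margin.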